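`[H]/N=[C:5](/O)[CH2:3]/[C-:7]=[O+:4]/[H]`

The bonds change within a ring of three atoms at the saddle point: C3, C5 and C7. In the reactant `[H]/N=[C:5](/O)[CH2:3]/[C-:7]=[O+:4]/[H]`, the methylene carbon C3 stands between C5, the carbon that carries the imine nitrogen and a hydroxyl group, and C7, which is drawn with a negative formal charge next to the positively charged, protonated O4. In the product `[H]/N=[C:5](/O)[C:7]([OH:4])=[CH2:3]`, C5 is attached to C7, and C3 is a terminal methylene group. The carbon C5 with its two heteroatom substituents therefore migrates from one neighbour to the next. C5-C7 forms and C5-C3 breaks. C7-C3 rises to a double bond, and C7-O4 drops to a single bond, which leaves O4 as an ordinary hydroxyl oxygen and removes both formal charges. The whole step reads `[H]/N=[C:5](/O)[CH2:3]/[C-:7]=[O+:4]/[H]>>[H]/N=[C:5](/O)[C:7]([OH:4])=[CH2:3]`.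

How high is the saddle point of this shift, and how much does the answer depend on the level chosen for the energy? A convention comes ahead of any value: the level is B3LYP-D3(BJ)/def2-SVP in the gas phase and the energies are given in electronic energy, unless something else is named; a barrier is counted from the minimum at the reactant end of the path. The geometries of the saddle point and of the minima on both sides were optimised at that level, and every other level is a single point on them. For the climb the calculation gives a barrier of 21.9 kcal/mol in electronic energy above the minimum at the reactant end of the path at B3LYP-D3(BJ)/def2-SVP in the gas phase. The step ends with a reaction energy of -46.4 kcal/mol in electronic energy between the minima at the two ends of the path at B3LYP-D3(BJ)/def2-SVP in the gas phase.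

What does the next functional, with its triple-zeta basis set, give? The calculation gives a barrier of 22.4 kcal/mol in electronic energy above the minimum at the reactant end of the path at M06-2X/def2-TZVP//B3LYP-D3(BJ)/def2-SVP in the gas phase. Next to it stands a reaction energy of -45.1 kcal/mol in electronic energy between the minima at the two ends of the path at M06-2X/def2-TZVP//B3LYP-D3(BJ)/def2-SVP in the gas phase. As for the shift, going from B3LYP-D3(BJ)/def2-SVP to M06-2X/def2-TZVP//B3LYP-D3(BJ)/def2-SVP, in electronic energy in the gas phase, moves the barrier, counted from the minimum at the reactant end of the path, by 0.5 kcal/mol, which counts as about the same.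

The third functional uses the same triple-zeta basis set. Here the calculation gives a barrier of 24.5 kcal/mol in electronic energy above the minimum at the reactant end of the path at ωB97M-V/def2-TZVP//B3LYP-D3(BJ)/def2-SVP in the gas phase. With it comes a reaction energy of -42.4 kcal/mol in electronic energy between the minima at the two ends of the path at ωB97M-V/def2-TZVP//B3LYP-D3(BJ)/def2-SVP in the gas phase. As for the shift, going from B3LYP-D3(BJ)/def2-SVP to ωB97M-V/def2-TZVP//B3LYP-D3(BJ)/def2-SVP, in electronic energy in the gas phase, raises the barrier, counted from the minimum at the reactant end of the path, by 2.6 kcal/mol.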